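`C[S:5][O:2][CH2:1][C:9]#[C:3]c1ccc([N+](=O)[O-])cc1`

C3-S5 has to be made and C1-O2 has to be broken in `C[S:5][O:2][CH2:1][C:9]#[C:3]c1ccc([N+](=O)[O-])cc1>>C[S@:5](=[O:2])[C:3](c1ccc([N+](=O)[O-])cc1)=[C:9]=[CH2:1]`.

As drawn, from left to right, this step is a [2,3]-sigmatropic rearrangement of a propargylic sulfenate to an allenyl sulfoxide.

What is the molecule on the left? It is an open chain that starts with a methyl group on S5. S5 is singly bonded to O2, and O2 is singly bonded to the methylene carbon C1. C1 is joined to C9, and C9 is triply bonded to C3. C3 carries a benzene ring, with a nitro group para to C3. On this side, S5 has two neighbours, and so does C3.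

What is the molecule on the right? C3 now has three neighbours: S5, C9 and the benzene ring. C9 is the middle carbon of an allene, with a double bond to C3 and a double bond to C1. C1 is a terminal methylene end and has C9 as its one heavy neighbour. S5 has three neighbours, namely the methyl group, O2 and C3, and it is drawn as a stereocentre with a defined configuration. O2 has S5 as its one neighbour.

What happens to the bonds that neither form nor break? O2-S5, single on the left, rises to a double bond. C9-C1, single on the left, rises to a double bond. C3-C9 is drawn triple on the left and double on the right.

How many atoms take part in the ring? C1, O2, S5, C3 and C9 form a ring of five atoms at the transition state.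

All energies are electronic energies in the gas phase; the geometries come from B3LYP-D3(BJ)/def2-SVP and stay the same at both levels; a reaction energy is the difference between the reactant and the product, each at its lowest located minimum.

This step's reaction energy is 1.2 kcal/mol at M06-2X/def2-TZVP and -2.0 kcal/mol at ωB97M-V/def2-TZVP: the reaction energy shifts by -3.2 kcal/mol; the two levels give the reaction energy opposite signs.

For this class (138 counted steps), the shift has a median of -2.6 kcal/mol, eight of ten from -3.4 kcal/mol to -1.9 kcal/mol; this step, one of those counted, lies inside that span.

With a further step of this class in hand, the reaction energy at ωB97M-V/def2-TZVP is estimated as the one at M06-2X/def2-TZVP less 2.6 kcal/mol, give or take 0.8 kcal/mol (how far that span reaches from its median); the margin is on the shift between the two levels alone, not on how accurate either level is.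

For this step the rule yields 1.2 kcal/mol less 2.6 kcal/mol, that is -1.4 kcal/mol, against -2.0 kcal/mol at ωB97M-V/def2-TZVP; the two values lie 0.6 kcal/mol apart, inside the margin; if the 2.6 kcal/mol is left out, the gap comes to 3.2 kcal/mol.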